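Question: for the step `N[C:8](=O)[C:1](=[O:4])[CH:5]=[C:2](N)N>>N[C:8](=O)[C:2](N)(N)[CH:5]=[C:1]=[O:4]`, how high is the barrier at each level applied to it, and how far does each differ from the level of the geometry?

Answer. Start with the groups as drawn in `N[C:8](=O)[C:1](=[O:4])[CH:5]=[C:2](N)N`. C8 is the carbon of a primary amide group and is bonded to C1. C1 is a ketone carbon: it carries the doubly bonded O4 and is joined to C5. C5 bears one hydrogen and is doubly bonded to C2, and C2 carries two amino groups. In `N[C:8](=O)[C:2](N)(N)[CH:5]=[C:1]=[O:4]` the amide carbon C8 stands on C2, beside the two amino groups, and C5, C1 and O4 make up a chain of two cumulated double bonds. Reading one structure against the other, C8-C2 forms and C8-C1 breaks, so the whole amide group moves from C1 to C2. C1-C5 rises to a double bond, and C2-C5 drops to a single bond. At the saddle point C8, C1, C5 and C2 form a ring of four atoms, while O4 stays outside that ring on C1.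

The saddle point and the minima on both sides were optimised once, and every other level is a single point on those structures. For the energies, the level is B3LYP-D3(BJ)/def2-SVP in the gas phase and the energies are given in electronic energy, unless something else is named; a barrier is counted from the minimum at the reactant end of the path.

What does the migration of the amide group cost, and what does each level make of it? According to the calculation, the barrier in electronic energy above the minimum at the reactant end of the path in the gas phase, always with the saddle point and the minima on both sides as optimised at B3LYP-D3(BJ)/def2-SVP, comes to 68.1 kcal/mol at B3LYP-D3(BJ)/def2-SVP, 69.7 kcal/mol at B3LYP/def2-SVP, 68.4 kcal/mol at M06-2X/def2-TZVP and 67.5 kcal/mol at ωB97M-V/def2-TZVP.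

What is the part of the dispersion term in the first pair of values? Here, at B3LYP-D3(BJ)/def2-SVP, in electronic energy, the D3(BJ) dispersion term lowers the barrier, counted from the minimum at the reactant end of the path, by 1.6 kcal/mol.

Which reaction energy belongs to the step at the level of the geometry? The two minima are separated by a 34.8 kcal/mol reaction energy in electronic energy between the minima at the two ends of the path at B3LYP-D3(BJ)/def2-SVP in the gas phase. The second level in the row shows a 36.2 kcal/mol reaction energy in electronic energy between the minima at the two ends of the path at B3LYP/def2-SVP//B3LYP-D3(BJ)/def2-SVP in the gas phase. The next level yields a 26.8 kcal/mol reaction energy in electronic energy between the minima at the two ends of the path at M06-2X/def2-TZVP//B3LYP-D3(BJ)/def2-SVP in the gas phase. The remaining one has a 26.5 kcal/mol reaction energy in electronic energy between the minima at the two ends of the path at ωB97M-V/def2-TZVP//B3LYP-D3(BJ)/def2-SVP in the gas phase.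

Now the shifts of the barrier against the geometry's own level, in the same order. As computed, set against B3LYP-D3(BJ)/def2-SVP, M06-2X/def2-TZVP//B3LYP-D3(BJ)/def2-SVP moves the barrier, counted from the minimum at the reactant end of the path, by 0.3 kcal/mol, which counts as about the same, both in electronic energy in the gas phase. For the remaining level, set against B3LYP-D3(BJ)/def2-SVP, ωB97M-V/def2-TZVP//B3LYP-D3(BJ)/def2-SVP moves the barrier, counted from the minimum at the reactant end of the path, by 0.6 kcal/mol, which counts as about the same, both in electronic energy in the gas phase.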